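`O=[c:1]1[o:5][c:7](-c2ccc(F)cc2)[n:9][s:6]1`

Structures first. C1 carries the exocyclic carbonyl oxygen and has O5 and S6 as its ring neighbours. C7 carries the fluorophenyl group and has O5 and N9 as its ring neighbours. N9 is bonded to S6, and neither atom has a substituent. The ring of the reactant has five atoms.

Drawn out, the step is `O=[c:1]1[o:5][c:7](-c2ccc(F)cc2)[n:9][s:6]1>>O=[C:1]=[O:5].Fc1ccc([C:7]#[N+:9][S-:6])cc1`. The step drawn here, read from left to right, is a loss of carbon dioxide from a 1,3,4-oxathiazol-2-one to a nitrile sulfide.

Reading the two sides against each other, C7-O5 and S6-C1 break. C1 leaves with O5 and the carbonyl oxygen as carbon dioxide. C7, N9 and S6 stay joined in a chain, with the fluorophenyl group on C7. On the product side C1-O5 is drawn double and C7-N9 triple. N9 carries the positive formal charge and S6 the negative one.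

How high should this go? The forecaster reasoned that a ring of this kind would need forcing thermal conditions to split. The forecaster reasoned that carbon dioxide would be a strong driving force. It reasoned that a nitrile sulfide would be a high-energy, weakly bound dipole. The forecaster concluded that one molecule splitting into two should leave the electronic energy uphill.

One convention for everything below: the level is ωB97M-V/def2-TZVP//B3LYP-D3(BJ)/def2-SVP in the gas phase and the energies are given in electronic energy, unless something else is named; a barrier is counted from the reactant at its lowest located minimum. The calculation puts the saddle point at a 41.8 kcal/mol barrier in electronic energy above the reactant at its lowest located minimum at ωB97M-V/def2-TZVP//B3LYP-D3(BJ)/def2-SVP in the gas phase. On that height: the blind forecast of 32.0 kcal/mol for the barrier in electronic energy above the reactant at its lowest located minimum at ωB97M-V/def2-TZVP//B3LYP-D3(BJ)/def2-SVP in the gas phase came out 9.8 kcal/mol too low.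

Where does the count start? The path also has its own zero, with a 41.8 kcal/mol barrier in electronic energy above the minimum at the reactant end of the path at ωB97M-V/def2-TZVP//B3LYP-D3(BJ)/def2-SVP in the gas phase.

Next question: how much of the height depends on the level? The geometries stay fixed and only the level changes. The barrier in electronic energy above the reactant at its lowest located minimum in the gas phase, always with the saddle point and the minima on both sides as optimised at B3LYP-D3(BJ)/def2-SVP, comes to 34.2 kcal/mol at B3LYP-D3(BJ)/def2-SVP, 34.6 kcal/mol at B3LYP-D3(BJ)/6-31G(d), 41.2 kcal/mol at PBE0-D3(BJ)/def2-TZVP, 40.8 kcal/mol at ωB97X-D/def2-SVP and 41.8 kcal/mol at ωB97M-V/def2-TZVP. Taking the geometry's own level as the reference, in electronic energy in the gas phase, the change from B3LYP-D3(BJ)/def2-SVP to B3LYP-D3(BJ)/6-31G(d)//B3LYP-D3(BJ)/def2-SVP moves the barrier, counted from the reactant at its lowest located minimum, by 0.4 kcal/mol, which counts as about the same. From that same reference, in electronic energy in the gas phase, the change from B3LYP-D3(BJ)/def2-SVP to PBE0-D3(BJ)/def2-TZVP//B3LYP-D3(BJ)/def2-SVP raises the barrier, counted from the reactant at its lowest located minimum, by 7.0 kcal/mol. Likewise, in electronic energy in the gas phase, the change from B3LYP-D3(BJ)/def2-SVP to ωB97X-D/def2-SVP//B3LYP-D3(BJ)/def2-SVP raises the barrier, counted from the reactant at its lowest located minimum, by 6.6 kcal/mol.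

Solvent shifts come last, three of them. To start, going from the gas phase to a conductor-like polarizable continuum model of toluene at B3LYP-D3(BJ)/def2-SVP, in electronic energy, moves the barrier, counted from the reactant at its lowest located minimum, by 0.7 kcal/mol, which counts as about the same. Next, going from the gas phase to a conductor-like polarizable continuum model of acetonitrile at B3LYP-D3(BJ)/def2-SVP, in electronic energy, lowers the barrier, counted from the reactant at its lowest located minimum, by 1.4 kcal/mol. And then going from the gas phase to the SMD (solvation model based on density) continuum model of acetonitrile at B3LYP-D3(BJ)/def2-SVP, in electronic energy, lowers the barrier, counted from the reactant at its lowest located minimum, by 1.8 kcal/mol.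

Where does the step lead? The path ends with a reaction energy in electronic energy between the minima at the two ends of the path at ωB97M-V/def2-TZVP//B3LYP-D3(BJ)/def2-SVP in the gas phase that comes to 17.8 kcal/mol. Beside it stands a reaction energy in electronic energy between the minima at the two ends of the path at B3LYP-D3(BJ)/def2-SVP in the gas phase that comes to 8.8 kcal/mol. Then comes a reaction energy in electronic energy between the separate, relaxed molecules of the two sides at ωB97M-V/def2-TZVP//B3LYP-D3(BJ)/def2-SVP in the gas phase that comes to 22.3 kcal/mol. The blind forecast of 12.0 kcal/mol for the reaction energy in electronic energy between the separate, relaxed molecules of the two sides at ωB97M-V/def2-TZVP//B3LYP-D3(BJ)/def2-SVP in the gas phase came out 10.3 kcal/mol too low.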